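Which groups sit on the reacting atoms? The reaction as drawn is `COC(=O)c1ccc(/[CH:6]=[CH:5]/[CH2:8][O:3][CH:9]=[CH2:7])cc1>>COC(=O)c1ccc([C@H:6]([CH2:7][CH:9]=[O:3])[CH:5]=[CH2:8])cc1`. C6 carries an aryl ring, and the methyl ester group stands para to C6 on that ring. C5 bears one hydrogen and joins C6 by a double bond drawn trans, with the methylene carbon C8 on its other side. C8 holds the ether oxygen O3, and O3 leads on to C9, which joins the methylene end C7 by a double bond. Read from one end, the chain runs C6, C5, C8, O3, C9, C7: six atoms, a double bond at each end, the ether link in between.

Which bonds must change? The two ends of the chain meet: C7-C6 forms. The ether link opens: O3-C8 breaks. So one bond forms and one breaks. C9-O3 rises to a double bond, and C8-C5 rises to a double bond. C7-C9 drops to a single bond, and C5-C6 drops to a single bond. No hydrogen moves, and the aryl ring and the ester group keep every bond as drawn, so reactant and product are isomers.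

What comes out at the far side? The oxygen starts between two carbons and ends bound to C9 alone, which makes C9 an aldehyde carbon. That aldehyde hangs from C6 through the methylene carbon C7. C5 and C8 end as a vinyl group on C6. C6 now bears four different groups: a hydrogen, the aryl ring, the vinyl group and the arm holding the aldehyde. The product is drawn with one configuration at this carbon.

What shape do the reacting atoms take on the way? At the saddle point they form a ring of six atoms, and this ring is a chair.

How high is the barrier of this step?

Energies are electronic, at B3LYP-D3(BJ)/def2-SVP; the barrier is counted from the minimum at the reactant end of the path; each number in a solvent rests on single points at the gas-phase geometries and is set against the gas phase; 0.5 kcal/mol or less counts as about the same. For this step the calculation finds a barrier of 26.1 kcal/mol in the gas phase.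

In the conductor-like model acetonitrile lowers the barrier by 0.8 kcal/mol and toluene lowers it by 0.4 kcal/mol: the second counts as about the same as in the gas phase. In SMD acetonitrile lowers the barrier by 0.3 kcal/mol and toluene lowers it by 0.2 kcal/mol: both count as about the same as in the gas phase. For each solvent the two continuum models, the conductor-like one and SMD, give barriers within 0.5 kcal/mol of each other.

By charge is meant the IAO charge. The labelled atoms are the oxygen O3 and the carbons C5, C6, C7, C8 and C9 of the chain as drawn: at them C7-C6 forms, O3-C8 breaks, C9-O3 rises to a double bond, C8-C5 rises to a double bond, C7-C9 drops to a single bond and C5-C6 drops to a single bond. Signs aside, the labelled atoms bear 0.17 e more charge at the transition state than at the reactant end of the path. Take 100 steps computed alike whose labelled atoms bear over 0.10 e more charge, signs aside, at the transition state: acetonitrile in the conductor-like model lowers the barrier in 64 of them, leaves it about the same in 20 and raises it in 16; this step is among the 64 with the lower barrier; in SMD acetonitrile leaves this step's barrier about the same.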